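How high is the barrier of the step `C=CC[N:1]=[N+:8]=[N-:3].FC(F)[C:6]#[CH:9]>>C=CC[n:1]1[n:8][n:3][c:6](C(F)F)[cH:9]1`, and how does that number vary with the kind of energy, the level and the medium?

N1 carries the allyl group and is bonded to N8, which is bonded to the terminal N3. C9 is the alkyne end that bears hydrogen, and C6 carries the difluoromethyl group. N1-C9 forms and N3-C6 forms, so a ring of five atoms closes.

As drawn, from left to right, this step is a 1,3-dipolar cycloaddition of an azide to an alkyne.

The forecaster reasoned that distorting the linear azide and the linear alkyne would be the main cost. It reasoned that the difluoromethyl group would ease this cost only a little. The barrier should therefore sit somewhat below that of an alkyne with a plain alkyl group. The forecaster reasoned that turning the triple bond and the azide into the new ring would be strongly exothermic. It expected the difluoromethyl group to change that energy only a little.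

For the numbers, unless the sentence names something else, read every energy as electronic energy at ωB97M-V/def2-TZVP on geometries from B3LYP-D3(BJ)/def2-SVP in the gas phase and every barrier as measured from the separated molecules. The saddle point of the step has a barrier that comes to 16.7 kcal/mol above the separated molecules, in electronic energy at ωB97M-V/def2-TZVP//B3LYP-D3(BJ)/def2-SVP in the gas phase. The blind forecast of 18.0 kcal/mol for the barrier in electronic energy above the separated molecules at ωB97M-V/def2-TZVP//B3LYP-D3(BJ)/def2-SVP in the gas phase was 1.3 kcal/mol too high, which counts as a hit.

Now the kind of energy. The first correction gives a barrier that comes to 17.5 kcal/mol above the separated molecules, in electronic energy with zero-point energy at ωB97M-V/def2-TZVP//B3LYP-D3(BJ)/def2-SVP in the gas phase. Enthalpy comes next, with a barrier that comes to 17.0 kcal/mol above the separated molecules, in enthalpy at ωB97M-V/def2-TZVP//B3LYP-D3(BJ)/def2-SVP in the gas phase. The next quantity is the thermodynamic cost of reaching the saddle point at a given temperature, and it is what enters the rate of the step. The harmonic treatment gives a barrier that comes to 29.7 kcal/mol above the separated molecules, in free energy (harmonic, 1 atm) at ωB97M-V/def2-TZVP//B3LYP-D3(BJ)/def2-SVP in the gas phase. Going from electronic energy to free energy (harmonic, 1 atm) at B3LYP-D3(BJ)/def2-SVP in the gas phase raises the barrier, counted from the separated molecules, by 13.0 kcal/mol. The treatment of the low modes gives a barrier that comes to 30.5 kcal/mol above the separated molecules, in free energy (low modes after Grimme, 1 atm) at ωB97M-V/def2-TZVP//B3LYP-D3(BJ)/def2-SVP in the gas phase. The other standard state comes with a barrier that comes to 27.8 kcal/mol above the separated molecules, in free energy (harmonic, 1 M) at ωB97M-V/def2-TZVP//B3LYP-D3(BJ)/def2-SVP in the gas phase, and with a barrier that comes to 28.6 kcal/mol above the separated molecules, in free energy (low modes after Grimme, 1 M) at ωB97M-V/def2-TZVP//B3LYP-D3(BJ)/def2-SVP in the gas phase.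

The level of theory is the next variable, on unchanged geometries: the barrier in electronic energy above the separated molecules in the gas phase, always with the saddle point and the minima on both sides as optimised at B3LYP-D3(BJ)/def2-SVP, comes to 11.0 kcal/mol at B3LYP-D3(BJ)/def2-SVP, 16.6 kcal/mol at B3LYP/6-31G(d), 16.1 kcal/mol at M06-2X/6-311+G(d,p), 14.6 kcal/mol at ωB97X-D/def2-SVP and 16.7 kcal/mol at ωB97M-V/def2-TZVP. Set against the level of the geometries, from B3LYP-D3(BJ)/def2-SVP to B3LYP/6-31G(d)//B3LYP-D3(BJ)/def2-SVP the barrier, counted from the separated molecules, rises by 5.6 kcal/mol; both barriers are in electronic energy in the gas phase. The second comparison is this: from B3LYP-D3(BJ)/def2-SVP to M06-2X/6-311+G(d,p)//B3LYP-D3(BJ)/def2-SVP the barrier, counted from the separated molecules, rises by 5.1 kcal/mol; both barriers are in electronic energy in the gas phase. A third comparison completes the set: from B3LYP-D3(BJ)/def2-SVP to ωB97X-D/def2-SVP//B3LYP-D3(BJ)/def2-SVP the barrier, counted from the separated molecules, rises by 3.6 kcal/mol; both barriers are in electronic energy in the gas phase.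

Two solvents remain, each with two continuum models. The barrier, counted from the separated molecules, rises by 1.4 kcal/mol on the way from the gas phase into a conductor-like polarizable continuum model of acetonitrile, at B3LYP-D3(BJ)/def2-SVP, in electronic energy. With the other model of that solvent, the barrier, counted from the separated molecules, moves by 0.0 kcal/mol on the way from the gas phase into the SMD (solvation model based on density) continuum model of acetonitrile, at B3LYP-D3(BJ)/def2-SVP, in electronic energy: the two values count as about the same. The second solvent gives two further values: the barrier, counted from the separated molecules, moves by 0.9 kcal/mol on the way from the gas phase into a conductor-like polarizable continuum model of toluene, at B3LYP-D3(BJ)/def2-SVP, in electronic energy: the two values count as about the same, and the barrier, counted from the separated molecules, moves by 0.7 kcal/mol on the way from the gas phase into the SMD (solvation model based on density) continuum model of toluene, at B3LYP-D3(BJ)/def2-SVP, in electronic energy: the two values count as about the same.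

The last question is where the step leads. The path has a reaction energy that comes to -74.1 kcal/mol between the minima at the two ends of the path, in electronic energy at B3LYP-D3(BJ)/def2-SVP in the gas phase. It also has a reaction energy that comes to -76.4 kcal/mol between the minima at the two ends of the path, in electronic energy at ωB97M-V/def2-TZVP//B3LYP-D3(BJ)/def2-SVP in the gas phase. The step has a reaction energy that comes to -80.1 kcal/mol between the separate, relaxed molecules of the two sides, in electronic energy at ωB97M-V/def2-TZVP//B3LYP-D3(BJ)/def2-SVP in the gas phase. The blind forecast of -66.0 kcal/mol for the reaction energy in electronic energy between the separate, relaxed molecules of the two sides at ωB97M-V/def2-TZVP//B3LYP-D3(BJ)/def2-SVP in the gas phase was 14.1 kcal/mol too high.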